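`C/[CH:8]=[CH:4]/[CH2:3][O:2]/[CH:6]=[CH:5]/c1ccc(F)cc1`

Two bonds are the job here. C5-C8 has to form. O2-C3 has to break. I write the step out with its labels: `C/[CH:8]=[CH:4]/[CH2:3][O:2]/[CH:6]=[CH:5]/c1ccc(F)cc1>>C[C@H:8]([CH:4]=[CH2:3])[C@H:5](c1ccc(F)cc1)[CH:6]=[O:2]`. As drawn, from left to right, this step is a Claisen-type [3,3]-sigmatropic rearrangement of an allyl vinyl or allyl aryl ether, sulfide or amine.

Now I read the reactant atom by atom. O2 holds two carbon arms. One arm starts at C3, a methylene carbon bonded to C4. C4 is double-bonded to C8, and C8 carries the methyl group. The other arm starts at C6, which is double-bonded to C5. C5 carries the fluorinated benzene ring. So the chain runs C5, C6, O2, C3, C4, C8, and its two ends are the atoms that must meet.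

Next I read the product. C5 and C8 are joined, and each carries four different groups. C6-O2 rises to a double bond. C6 is now an aldehyde carbon. C3-C4 rises to a double bond. C5-C6 drops to a single bond. C4-C8 drops to a single bond. The fluorinated ring stays on C5, and the methyl group stays on C8. That settles the bookkeeping.

I need two conventions before I follow the path. Unless the sentence names something else, read every energy as electronic energy at B3LYP-D3(BJ)/def2-SVP in the gas phase and every barrier as measured from the minimum at the reactant end of the path. For the bonds, charges are IAO charges and bond orders are Wiberg bond orders in the IAO basis.

I look at C5 and C8, the pair to be joined, and at O2 and C3, the pair to be parted. 1% into the stretch of the path in which the bonds change, the electronic energy at B3LYP-D3(BJ)/def2-SVP in the gas phase stands at 11.1 kcal/mol above the minimum at the reactant end of the path; C5-C8 is 2.72 Å long (bond order 0.03), O2-C3 is 1.48 Å long (0.87).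

Next comes the top of the climb. Where does the transition state lie? The transition state lies at 40% of the stretch of the path in which the bonds change. At that saddle point the reacting atoms form a ring of six atoms, and the ring is a chair. How high is that saddle point? The calculation gives a barrier of 23.5 kcal/mol in electronic energy above the minimum at the reactant end of the path at B3LYP-D3(BJ)/def2-SVP in the gas phase. Beside that I put a barrier of 29.4 kcal/mol in electronic energy above the minimum at the reactant end of the path at ωB97M-V/def2-TZVP//B3LYP-D3(BJ)/def2-SVP in the gas phase.

Do C5-C8 and O2-C3 change together or one after the other? Along the path O2-C3 changes before C5-C8. Which of the two has come further at the transition state? At the transition state, C5-C8 is less advanced than O2-C3. Along the path the bonds change in one stage.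

I check C5 with C8 and O2 with C3 once more on the other side of the saddle point. 96% into the stretch of the path in which the bonds change, the electronic energy at B3LYP-D3(BJ)/def2-SVP in the gas phase stands at 1.1 kcal/mol above the minimum at the reactant end of the path; C5-C8 is 1.70 Å long (bond order 0.86), O2-C3 is 2.54 Å long (0.03).

The path goes on beyond the point at 96% of that stretch: the energy there is still 11.7 kcal/mol above the minimum at the product end of the path. The whole step has a -10.6 kcal/mol reaction energy in electronic energy between the minima at the two ends of the path at B3LYP-D3(BJ)/def2-SVP in the gas phase.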